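The ring of `C[C@:9]1([CH:5]=O)[CH:6]=[CH:7][CH:4]=[C:1]1c1ccoc1` has five carbons. Its one saturated carbon is C9, which carries a methyl group and a formyl group whose carbon is C5. One ring neighbour of C9, C1, bears the furyl group; the other, C6, bears a hydrogen. The formyl group can move to either neighbour, and the fork lies in that choice.

One path is the shift away from the group: `C[C@:9]1([CH:5]=O)[CH:6]=[CH:7][CH:4]=[C:1]1c1ccoc1>>C[C:9]1=[C:1](c2ccoc2)[CH:4]=[CH:7][C@@H:6]1[CH:5]=O`. C5-C9 breaks and C5-C6 forms. Of the ring bonds, C9-C1 rises to a double bond and C7-C4 rises to a double bond, whereas C6-C7 drops to a single bond and C4-C1 drops to a single bond. The other path is the shift onto the substituted carbon: `C[C@@:9]1([CH:5]=O)[CH:6]=[CH:7][CH:4]=[C:1]1c1ccoc1>>C[C:9]1=[CH:6][CH:7]=[CH:4][C@:1]1(c1ccoc1)[CH:5]=O`. Its reactant is drawn as the mirror image of the first path's reactant, but either enantiomer can take either path. C5-C9 breaks here too, but C5-C1 forms. In this ring C9-C6 rises to a double bond and C4-C7 rises to a double bond, whereas C1-C4 drops to a single bond and C7-C6 drops to a single bond.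

The forecaster reasoned that the shift onto C1 would push the formyl carbon directly against the furyl group. The forecaster argued that C1 would have to pyramidalize in the transition state and that this would pull the furyl group out of conjugation with the developing diene. The shift onto C6 should leave the furyl group conjugated with the rest of the diene. The forecaster judged that a receiving carbon bearing only a hydrogen would keep the transition state free of that contact. The forecaster expected that the shift away from the group would have the lower barrier.

The level is ωB97M-V/def2-TZVP//B3LYP-D3(BJ)/def2-SVP in the gas phase and the energies are given in electronic energy, unless something else is named; a barrier is counted from the reactant at its lowest located minimum. The blind forecast that the shift away from the group path would have the lower barrier does not hold: the barrier in electronic energy above the reactant at its lowest located minimum at ωB97M-V/def2-TZVP//B3LYP-D3(BJ)/def2-SVP in the gas phase on the shift away from the group path, 16.6 kcal/mol, and that on the shift onto the substituted carbon path, 16.8 kcal/mol, are about the same.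

The two transition states come next, bond by bond. By bond order is meant the Wiberg bond order in the IAO basis, at B3LYP-D3(BJ)/def2-SVP. C5-C6 has covered 49% of the way to its product bond order at the transition state of the shift away from the group path, and C5-C9 has covered 52% of the way to its product bond order. C5-C9 and C5-C6 are about equally far along at the transition state of the shift away from the group path. On the other path, C5-C1 has covered 46% of the way to its product bond order at the transition state of the shift onto the substituted carbon path, and C5-C9 has covered 60% of the way to its product bond order.

Back at the barriers, the barrier in electronic energy above the reactant at its lowest located minimum at ωB97M-V/def2-TZVP//B3LYP-D3(BJ)/def2-SVP in the gas phase of the shift onto the substituted carbon path and that of the shift away from the group path lie 0.2 kcal/mol apart, which counts as about the same. The shift away from the group path and the shift onto the substituted carbon path lie too close to name a winner.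

What then separates the two saddle points? The transition state is central in both paths, and the mean share of their change in bond order that the two forming and breaking bonds have made at the transition state of the shift away from the group path, 50%, and that at the transition state of the shift onto the substituted carbon path, 53%, are about the same. C5-C9 is the bond that both paths break. The share of its change in bond order that C5-C9 has made at the transition state of the shift away from the group path, 52%, is smaller than that at the transition state of the shift onto the substituted carbon path, 60%. The balance between the forming and the breaking bond has its own measure: the synchronicity at the transition state of the shift away from the group path, 0.97, is larger than that at the transition state of the shift onto the substituted carbon path, 0.86.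

For the two product structures, the reaction energy in electronic energy between the separate, relaxed molecules of the two sides at ωB97M-V/def2-TZVP//B3LYP-D3(BJ)/def2-SVP in the gas phase on the shift away from the group path, 0.9 kcal/mol, is lower than that on the shift onto the substituted carbon path, 3.1 kcal/mol. A second reading of the two barriers comes at the end: the barrier in electronic energy above the reactant at its lowest located minimum at B3LYP-D3(BJ)/def2-SVP in the gas phase on the shift away from the group path, 16.5 kcal/mol, and that on the shift onto the substituted carbon path, 17.1 kcal/mol, are about the same.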